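`COC(=O)C[N+:7]([BH-:1](C)C)=[C:3](C)C`

What does it take to form H1-C3 and break B1-H1 in `COC(=O)C[N+:7]([BH-:1](C)C)=[C:3](C)C>>COC(=O)C[N:7]([B:1](C)C)[CH:3](C)C`?

The step drawn here, read from left to right, is a hydride shift from boron to carbon in the Lewis adduct of a borane and an imine. The step starts from the Lewis adduct of the borane and the imine, and the B-N bond stays; the saddle point and the path are computed here for that adduct alone, in the gas phase.

Start with the reactant. N7 carries a formal positive charge and has three neighbours: B1, C3 through a double bond, and a methylene carbon that bears the methyl ester group. B1 carries a formal negative charge and has four neighbours: N7, H1 and two methyl groups. C3 bears two methyl groups and has no hydrogen. In the step, H1 passes from B1 to C3: H1-C3 is the new bond, and B1-H1 is lost. In the product, C3 has four neighbours, namely N7, the former H1 and its two methyl groups, and C3-N7 drops to a single bond. B1 is left with three neighbours, N7 and two methyl groups, and no formal charge. N7 also has no formal charge in the product, and its three bonds are all single.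

Every barrier is taken from the reactant at its lowest located minimum; nothing was optimised in a solvent model: the gas-phase geometries are kept, and the energy in such a model is computed on them as they are; one level serves throughout, B3LYP-D3(BJ)/def2-SVP, and the energies are electronic. For this step a barrier of 24.4 kcal/mol in the gas phase stands beside one of 25.9 kcal/mol in a conductor-like polarizable continuum model of toluene: a change of +1.5 kcal/mol. Across the 108 steps counted in this class, the median of the shifts is +1.4 kcal/mol, and +1.0 kcal/mol to +1.8 kcal/mol is the span of eight in ten; this step is one of the counted; it lies within that span. Should a further step of the class come up, to get the barrier in the conductor-like model of toluene, add 1.4 kcal/mol to the one in the gas phase; the margin that goes with the estimate is 0.4 kcal/mol (so far does the span reach from its median); the margin speaks of the shift alone and leaves open whether the continuum model is right. Carried out on this step, the rule gives 24.4 kcal/mol plus 1.4 kcal/mol, that is 25.8 kcal/mol; in the conductor-like model of toluene the calculation finds 25.9 kcal/mol; the gap, 0.1 kcal/mol, lies inside the margin; the barrier in the gas phase, left as it is, lies 1.5 kcal/mol from the value computed in the conductor-like model of toluene.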